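At the reactant end there are two separate molecules and nothing between them has changed yet. One is `CC(=O)[C:5]#[N+:3][O-:7]`: an acetyl group on C5, then N3, then O7, with the formal plus charge on N3 and the minus on O7. The other is `CS/[CH:9]=[CH:6]/C`: an alkene whose C9 carries the methylthio group and whose C6 carries a methyl group. The product is `CS[C@H:9]1[O:7][N:3]=[C:5](C(C)=O)[C@@H:6]1C`, a ring of five atoms as drawn, holding O7, N3, C5, C6 and C9.

Reading the two drawings side by side gives the list of changes. C5-C6 forms. O7-C9 forms. C5-N3 drops to a double bond, and C6-C9 drops to a single bond. In the transition state the reacting atoms form a ring of five.

That leaves the open questions. Where on the way does the top of the hill lie? How high is it? Do the two new bonds close side by side, or one after the other?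

Two conventions are needed for what comes next. For the bonds, by bond order is meant the Wiberg bond order in the IAO basis, by charge the IAO charge. For the energies, unless something else is named, an energy here is an electronic energy at B3LYP-D3(BJ)/def2-SVP in the gas phase, and a barrier is counted from the complex of the two partners.

Now the walk from the reactant end. The thing to find is the saddle point. In the calculation the transition state comes at 20% of the stretch of the path in which the bonds change. The climb to it comes out as a barrier in electronic energy above the complex of the two partners at B3LYP-D3(BJ)/def2-SVP in the gas phase that comes to 11.9 kcal/mol. A single-point energy on the same geometries gives a barrier in electronic energy above the complex of the two partners at ωB97M-V/def2-TZVP//B3LYP-D3(BJ)/def2-SVP in the gas phase that comes to 14.7 kcal/mol.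

Beyond the top, the place to look is the pair of contacts that close the ring: the carbon-carbon one on the acetyl side and the oxygen-carbon one on the sulfur side. Around the middle of the stretch the computed structure can be read directly: at 51% of the stretch of the path in which the bonds change the electronic energy at B3LYP-D3(BJ)/def2-SVP in the gas phase is 2.1 kcal/mol below the complex of the two partners, with C5-C6 at 1.67 Å (bond order 0.81), O7-C9 at 2.47 Å (0.33).

The two distances and the two bond orders at that point stand next to each other for the reader to weigh. How does the calculation itself call the sequence? On this, along the path O7-C9 lags behind C5-C6. Is there a stop anywhere on the way, a resting place between the two closures? As computed, the path runs in one stage.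

What remains is the product end. The thing to watch there is O7 and C9, the pair with the sulfur substituent next door, together with the energy of the closing ring. Close to the end of the stretch, at 97% of the stretch of the path in which the bonds change the electronic energy at B3LYP-D3(BJ)/def2-SVP in the gas phase is 30.7 kcal/mol below the complex of the two partners, with C5-C6 at 1.52 Å (bond order 0.96), O7-C9 at 1.65 Å (0.78).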